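Two bonds have to be made in `c1ccc([C:8]#[N+:6][CH2-:3])cc1.c1coc([C:1]#[CH:2])c1>>c1ccc([C:8]2=[N:6][CH2:3][CH:2]=[C:1]2c2ccco2)cc1`: C8-C1 and C3-C2. The step drawn here, read from left to right, is a 1,3-dipolar cycloaddition of a nitrile ylide to an alkyne.

Every atom of the two reactants reappears in the one product. Nothing that connects two atoms in the reactants is severed, and the rest of the change lies in bonds that are already there. C1-C2 is a triple bond in the alkyne and a double bond in the product.

The nitrile ylide `c1ccc([C:8]#[N+:6][CH2-:3])cc1` has a chain of three reacting atoms: C8, N6 and C3. C8 is triple-bonded to N6, which carries the formal positive charge. N6 is singly bonded to C3, which carries the formal negative charge. C3 is a methylene end with two hydrogens and no other group. C8 bears a phenyl ring, attached directly through one ring carbon, and has no hydrogen.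

The alkyne `c1coc([C:1]#[CH:2])c1` is terminal. C2 carries one hydrogen. C1 has no hydrogen and bears a furan ring, joined through the ring carbon next to the ring oxygen. Each of the two carbons that will be bonded to one another through C8-C1 thus carries a ring, while C3 and C2, the two ends joined through C3-C2, carry only hydrogen.

The product is `c1ccc([C:8]2=[N:6][CH2:3][CH:2]=[C:1]2c2ccco2)cc1`. Its new ring has five members, one of them nitrogen. Read round, that ring runs from C8 to N6, on to C3, C2 and C1, and back to C8. N6 is doubly bonded to C8 and bears no formal charge in the drawing. C3 is a methylene group between N6 and C2. C2 still has its hydrogen and is doubly bonded to C1. The phenyl ring stays on C8 and the furan ring stays on C1, and these two rings now stand on neighbouring atoms of the new ring. Both rings appear unaltered in the drawing of the product, and all the drawn changes lie at C8, N6, C3, C2 and C1.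

A bond's progress is the share made of its change in Wiberg bond order from end to end of the path; the energies, electronic, in the gas phase, at B3LYP-D3(BJ)/def2-SVP, count from the complex of the two partners. 10.0 kcal/mol is the barrier, -84.6 kcal/mol the reaction energy. The saddle point has C8-C1 at 2.51 Å (bond order 0.17) and C3-C2 at 2.45 Å (bond order 0.22). On the mean the two forming bonds have come 19% of their way at the saddle point; the 207 steps of its class computed alike show a median of 19%, eight of ten between 16% and 20%: this step lies at that median. These steps split at their median reaction energy, -86.8 kcal/mol: the more downhill half has its saddle points at a median of 18%, the other half at 19%: within a point of each other: in this class the two halves do not part; this step is of the less downhill half. Over 167 classes computed alike the classes' saddle points lie at a median of 26% in the most downhill third of the classes, by their median reaction energies (-107.9 kcal/mol to -35.0 kcal/mol), of 39% in the middle third and of 51% in the third at the uphill end (-7.8 kcal/mol to +38.4 kcal/mol); this step's class, at -86.8 kcal/mol, stands in the first third; for related steps textbooks know this direction, the more downhill the earlier the saddle point, as the Hammond postulate. In this step's class the bonds have come within 3 points of the class's median in eight of ten or more of the steps: so much to allow for on a next step of the class.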